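`CC(C)/[N:6]=[CH:7]/[CH:5]=[CH:8]\[O:9][SiH:1](C)C`

Let us start with what sits on the reacting atoms. Si1 carries a hydrogen and two methyl groups, and it is bonded to O9. O9 is bonded to C8 at one end of the chain, and C8 is double-bonded to C5. C5 is joined to C7, and C7 is double-bonded to N6, which carries an isopropyl group. Here is the step as we draw it: `CC(C)/[N:6]=[CH:7]/[CH:5]=[CH:8]\[O:9][SiH:1](C)C>>CC(C)[N:6](/[CH:7]=[CH:5]\[CH:8]=[O:9])[SiH:1](C)C`.

The step drawn here, read from left to right, is a 1,5-shift of a silyl group from oxygen to nitrogen.

Reading the two sides, the N6-Si1 bond forms and the O9-Si1 bond breaks. C7-C5 and C8-O9 each rise to a double bond, while N6-C7 and C5-C8 each drop to a single bond.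

From these structures the forecaster pictured one transition state with silicon briefly bound to both oxygen and nitrogen. The forecaster reasoned that silicon tolerates hypervalent coordination well. The isopropyl group and the silicon methyl groups should cost something in the cyclic arrangement. The forecaster expected some further cost from the nitrogen lone pair coming in perpendicular to the conjugated plane, a mistaken premise, since the imine's lone pair lies in that plane.

For the two ends, the forecaster thought that trading a silicon-oxygen bond for a silicon-nitrogen bond should cost energy, and that the change from imine to enamine should cost some too. The new carbonyl and the donation from the nitrogen lone pair into the aldehyde should pay back against this. The forecaster concluded that the silicon-oxygen loss would slightly outweigh those gains and leave the step uphill.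

Now we need numbers, and first a convention: unless something else is named, an energy here is an electronic energy at ωB97M-V/def2-TZVP on geometries from B3LYP-D3(BJ)/def2-SVP in the gas phase, and a barrier is counted from the reactant at its lowest located minimum. For the saddle point between our two structures, the calculation gives a barrier of 5.6 kcal/mol in electronic energy above the reactant at its lowest located minimum at ωB97M-V/def2-TZVP//B3LYP-D3(BJ)/def2-SVP in the gas phase. The blind forecast of 24.0 kcal/mol for the barrier in electronic energy above the reactant at its lowest located minimum at ωB97M-V/def2-TZVP//B3LYP-D3(BJ)/def2-SVP in the gas phase was 18.4 kcal/mol too high.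

Let us go through the kinds of energy. Zero-point energy is the vibrational energy that a molecule keeps even in its lowest vibrational state. With that term included, we have a barrier of 6.7 kcal/mol in electronic energy with zero-point energy above the reactant at its lowest located minimum at ωB97M-V/def2-TZVP//B3LYP-D3(BJ)/def2-SVP in the gas phase. Enthalpy comes next, with a barrier of 5.6 kcal/mol in enthalpy above the reactant at its lowest located minimum at ωB97M-V/def2-TZVP//B3LYP-D3(BJ)/def2-SVP in the gas phase. Free energy brings a barrier of 10.2 kcal/mol in free energy (harmonic, 1 atm) above the reactant at its lowest located minimum at ωB97M-V/def2-TZVP//B3LYP-D3(BJ)/def2-SVP in the gas phase. Treating the low modes differently, we reach a barrier of 8.8 kcal/mol in free energy (low modes after Grimme, 1 atm) above the reactant at its lowest located minimum at ωB97M-V/def2-TZVP//B3LYP-D3(BJ)/def2-SVP in the gas phase. The standard state is the last choice here, and it gives a barrier of 10.2 kcal/mol in free energy (harmonic, 1 M) above the reactant at its lowest located minimum at ωB97M-V/def2-TZVP//B3LYP-D3(BJ)/def2-SVP in the gas phase. Its partner is a barrier of 8.8 kcal/mol in free energy (low modes after Grimme, 1 M) above the reactant at its lowest located minimum at ωB97M-V/def2-TZVP//B3LYP-D3(BJ)/def2-SVP in the gas phase.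

Now we hold the structures and change the method. Keeping the structures of the saddle point and of the minima on both sides as B3LYP-D3(BJ)/def2-SVP gave them, the barrier in electronic energy above the reactant at its lowest located minimum in the gas phase is 3.0 kcal/mol at B3LYP-D3(BJ)/def2-SVP, 4.1 kcal/mol at B3LYP-D3(BJ)/6-31G(d), 6.7 kcal/mol at M06-2X/def2-TZVP, 6.7 kcal/mol at ωB97X-D/def2-TZVP and 5.6 kcal/mol at ωB97M-V/def2-TZVP. Set against the starting point, in electronic energy in the gas phase, the change from B3LYP-D3(BJ)/def2-SVP to M06-2X/def2-TZVP//B3LYP-D3(BJ)/def2-SVP raises the barrier, counted from the reactant at its lowest located minimum, by 3.7 kcal/mol. Next to that shift, in electronic energy in the gas phase, the change from B3LYP-D3(BJ)/def2-SVP to ωB97X-D/def2-TZVP//B3LYP-D3(BJ)/def2-SVP raises the barrier, counted from the reactant at its lowest located minimum, by 3.7 kcal/mol.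

Last come the continuum media. Going from the gas phase to a conductor-like polarizable continuum model of acetonitrile at B3LYP-D3(BJ)/def2-SVP, in electronic energy, raises the barrier, counted from the reactant at its lowest located minimum, by 1.2 kcal/mol. Turning to toluene, going from the gas phase to a conductor-like polarizable continuum model of toluene at B3LYP-D3(BJ)/def2-SVP, in electronic energy, moves the barrier, counted from the reactant at its lowest located minimum, by 0.7 kcal/mol, which counts as about the same. Going from the gas phase to the SMD (solvation model based on density) continuum model of toluene at B3LYP-D3(BJ)/def2-SVP, in electronic energy, moves the barrier, counted from the reactant at its lowest located minimum, by 0.5 kcal/mol, which counts as about the same.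

Where does the step lead? The path ends with a -2.5 kcal/mol reaction energy in electronic energy between the minima at the two ends of the path at B3LYP-D3(BJ)/def2-SVP in the gas phase. We then read a -1.0 kcal/mol reaction energy in electronic energy between the minima at the two ends of the path at ωB97M-V/def2-TZVP//B3LYP-D3(BJ)/def2-SVP in the gas phase. We also note a 2.1 kcal/mol reaction energy in electronic energy between the separate, relaxed molecules of the two sides at ωB97M-V/def2-TZVP//B3LYP-D3(BJ)/def2-SVP in the gas phase. The blind forecast of 3.0 kcal/mol for the reaction energy in electronic energy between the separate, relaxed molecules of the two sides at ωB97M-V/def2-TZVP//B3LYP-D3(BJ)/def2-SVP in the gas phase was 0.9 kcal/mol too high, which counts as a hit.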